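`C[C:5](N)=[O:9].C[CH2:3][CH:6](C)[NH2:8]`

On the carbonyl carbon C5 of acetamide sit a methyl group and an amino group, with O9 doubly bonded; on C6 of sec-butylamine sit a methyl group, a hydrogen, the amino nitrogen N8 and an ethyl group joined through its methylene carbon C3: `C[C:5](N)=[O:9].C[CH2:3][CH:6](C)[NH2:8]>>[H]/[N:8]=[CH:6]/C.C[C:5](N)([OH:9])[CH2:3]C`. A carbon-carbon bond forms, a hydrogen-oxygen bond forms, a carbon-carbon bond breaks, a hydrogen-nitrogen bond breaks, a carbon-nitrogen single bond becomes a double bond and a carbon-oxygen double bond becomes a single bond: this pattern the step shares with the other members of its class, steps that start from two molecules, all from a public data set, all recomputed alike. In the steps of one class the same bonds change and the same ones share an atom; the members have at most 10 non-hydrogen atoms. Acetamide is a primary amide and sec-butylamine a primary amine, and N8 carries two hydrogens, one of them H8. The ethyl group passes from C6 to C5: C6-C3 breaks and C3-C5 forms. H8 passes from N8 to O9: N8-H8 breaks and H8-O9 forms. In the same step C6-N8 rises to a double bond and C5-O9 drops to a single bond. At the saddle point the reacting atoms C3, C5, O9, H8, N8 and C6 form a ring of six atoms. The two molecules that result are ethanimine, with C6 now bearing a methyl group and a hydrogen and N8 now bearing one hydrogen, and an amino alcohol, whose carbon C5 now bears a hydroxyl group on O9 and the ethyl group beside its methyl and amino groups. Both barriers are electronic energies in the gas phase, counted from the separated molecules, on geometries from B3LYP-D3(BJ)/def2-SVP. This step's barrier reads 75.0 kcal/mol at B3LYP-D3(BJ)/def2-SVP and 85.0 kcal/mol at ωB97M-V/def2-TZVP, a move by +10.0 kcal/mol. Eight of ten of the 98 steps of its class computed alike show a move between +8.2 kcal/mol and +12.1 kcal/mol, with a median of +10.1 kcal/mol: this step lies inside that span. An estimate for a next step of the class computed alike: its barrier at B3LYP-D3(BJ)/def2-SVP and the class's median on top, 2.0 kcal/mol either way, for the barrier at ωB97M-V/def2-TZVP; eight of ten or more of the counted steps bear that out. On this step itself the barrier at B3LYP-D3(BJ)/def2-SVP lies 10.0 kcal/mol from the one at ωB97M-V/def2-TZVP; the median added brings it to 85.1 kcal/mol, 0.1 kcal/mol away: within the allowance. The 98 steps counted include this step.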